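Question: in `O=[c:4]1[o:7][n:2][c:9](-[c:3]2ccco2)[o:8]1>>O=[C:4]=[O:7].c1co[c:3]([N:2]=[C:9]=[O:8])c1`, which bonds must be made and broken, what is each molecule, and what margin belongs to a further step of the same class?

The step drawn here, read from left to right, is a loss of carbon dioxide from a dioxazolone to an isocyanate (the Lossen type).

C3-N2 is the one bond that forms, while C3-C9, N2-O7 and C4-O8 break. The reactant is a five-membered ring of C4, O7, N2, C9 and O8. C4 stands between the ring oxygens O7 and O8 and carries a third oxygen outside the ring as a carbonyl oxygen. C9 stands between N2 and O8 and bears a furan ring through C3, the furan carbon next to the furan oxygen. N2 has no substituent in the reactant, and C3 bears no hydrogen. The product side holds two molecules. One is carbon dioxide, built from C4, O7 and the carbonyl oxygen; O7-C4 rises to a double bond. The other is the isocyanate, where C3 of the furan ring is bound to N2, N2 is bound to C9, and C9 is the central carbon of the isocyanate group. C9-O8 rises to a double bond, with O8 as the terminal atom of that group. C3 passes from C9 to N2.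

Reaction energies are differences between the separate, relaxed molecules of the two sides; all energies are electronic energies in the gas phase; both levels are run on one set of geometries, from B3LYP-D3(BJ)/def2-SVP. For this step the calculation gives a reaction energy of -43.0 kcal/mol at B3LYP-D3(BJ)/def2-SVP and of -46.3 kcal/mol at B3LYP-D3(BJ)/def2-TZVP: the reaction energy shifts by -3.3 kcal/mol. Within the class, over 256 counted steps, the same change of level shifts the reaction energy by -3.9 kcal/mol in the median, by -4.5 kcal/mol to -3.5 kcal/mol in eight of ten; this step, one of those counted, lies over that span. For a further step of this class, take 3.9 kcal/mol off its reaction energy at B3LYP-D3(BJ)/def2-SVP to estimate the one at B3LYP-D3(BJ)/def2-TZVP, give or take 0.6 kcal/mol, that span's farthest reach from its median; such a margin covers the move from one level to the other and says nothing of the error left at the second. This step by the rule: -43.0 kcal/mol less 3.9 kcal/mol comes to -46.9 kcal/mol, where B3LYP-D3(BJ)/def2-TZVP gives -46.3 kcal/mol; 0.6 kcal/mol apart, inside the margin; since the margin is the span's longer side, a step beyond the end nearer the median can still lie inside it.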